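In `N/[N:8]=[N+:5](\[O-:2])[CH:4]=O>>N/[N:8]=[N:5]\[O:2][CH:4]=O`, what does it take to make C4-O2 and break C4-N5, and how large is the barrier of that step?

What changes in this step is this: a carbon-oxygen bond forms and a carbon-nitrogen bond breaks; the class of this step holds steps that start from one molecule, taken from a public data set and computed anew, that share one pattern of such changes with it. In the steps of one class the same bonds change and the same ones share an atom; the members have at most 10 non-hydrogen atoms.

Good question; let us read the drawing patiently, from the bonds outward. C4-O2 forms and C4-N5 breaks, and C4 is the atom common to both. It is the carbon of a formyl group, with one hydrogen and a double bond to an oxygen that carries no label. The reactant is a single open chain with a branch at N5. That nitrogen has three neighbours, O2, C4 and N8, is joined to N8 by a double bond, and bears a formal positive charge. O2 is bonded to N5 alone and bears a formal negative charge. N8 carries an amino group at the end of the chain. Look at where the two ends of the new bond stand: O2 and C4 are both neighbours of N5 in the reactant, with no bond between them. At the saddle point C4, O2 and N5 form a ring of three atoms, and N8 lies outside it. In the product the formal charges are gone. O2 now links N5 to C4, C4 bears O2 in place of N5, and N5 has two neighbours, O2 and N8.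

The two barriers told here count from the minimum at the reactant end of the path; in this class one molecule passes through the saddle point; all at B3LYP-D3(BJ)/def2-SVP, geometries and harmonic frequencies too, as an ideal gas at 298.15 K and 1 atm. To the electronic barrier are added the changes in zero-point energy and thermal enthalpy and the entropy term, which is minus the temperature times the change in entropy. This step has an electronic barrier of 30.6 kcal/mol; in free energy it stands at 29.8 kcal/mol: a correction of -0.8 kcal/mol. In the 137 steps counted for this class the median correction is -2.3 kcal/mol, four in five from -3.4 kcal/mol to -0.6 kcal/mol; this step's correction lies inside that range. A margin of 1.7 kcal/mol around the electronic barrier less 2.3 kcal/mol took in at least four in five of these steps: keep it for a further step. Here: 28.3 kcal/mol with the median correction, 29.8 kcal/mol by the calculation: 1.5 kcal/mol apart, inside the margin.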